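Which bonds change when the aldehyde group on this methylated five-membered ring passes to another ring carbon, and how high is the barrier?

Read the groups off the structures as drawn, where a methyl group and an aldehyde group share one ring carbon and a second methyl group sits on its neighbour: `C[C:8]1=[CH:4][CH:5]=[CH:9][C@:1]1(C)[CH:7]=O>>C[C:8]1=[C:1](C)[C@@H:9]([CH:7]=O)[CH:5]=[CH:4]1`.

The step drawn here, read from left to right, is a [1,5]-sigmatropic shift of an acyl group around a cyclopentadiene ring.

Take the reactant atom by atom. Its ring has five carbons: C1, C8, C4, C5 and C9. C1 is the saturated one. It bears a methyl group and the aldehyde carbon C7, and its two ring neighbours are C8 and C9. C7 carries a hydrogen and a doubly bonded oxygen. C8 bears the second methyl group and is double-bonded to C4. C4 and C5 each carry one hydrogen and are joined by a single bond. C5 is double-bonded to C9, and C9 carries one hydrogen. The ring therefore holds two double bonds, one between C8 and C4 and one between C5 and C9, with C1 standing between them.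

Now the changes. C7-C1 breaks and C7-C9 forms, so the aldehyde carbon ends up on a ring neighbour of the carbon that held it. In the same step the ring's double bonds change places: C1-C8 rises to a double bond, C5-C4 rises to a double bond, C9-C5 drops to a single bond, and C4-C8 drops to a single bond. The two methyl groups stay on C1 and C8, and no hydrogen changes its carbon.

What is new in the product is a saturated C9 bearing the aldehyde group beside its hydrogen, and a double bond between the two methyl-bearing carbons, C1 and C8. C9 is now the stereocentre, a role that C1 held in the reactant.

B3LYP-D3(BJ)/def2-SVP for energies, geometries and harmonic frequencies alike, an ideal gas at 298.15 K and 1 atm; in this class one molecule passes through the saddle point, and barriers count from the reactant at its lowest located minimum.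

Added here are the changes in zero-point energy and thermal enthalpy and the entropy term, which is minus the temperature times the change in entropy.

A correction of -0.6 kcal/mol leads from 14.7 kcal/mol in electronic energy to 14.1 kcal/mol in free energy.

Over 145 counted reactions of the class: a median of -0.6 kcal/mol, -1.4 kcal/mol to +0.1 kcal/mol for four in five; here it lies inside that range.

For a further reaction of the class: its electronic barrier less 0.6 kcal/mol, margin 0.8 kcal/mol: enough in at least four of five counted reactions.

14.7 kcal/mol less 0.6 kcal/mol leaves 14.1 kcal/mol; computed: 14.1 kcal/mol; the gap, 0.0 kcal/mol, lies inside the margin.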